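`[CH:7]#[N+:5][NH-:2].CNC(=O)[CH:8]=[CH2:9]`

Notes to self on this step. The ring of reacting atoms at the saddle point has five members: C7, N5, N2, C9 and C8. The whole step, labelled: `[CH:7]#[N+:5][NH-:2].CNC(=O)[CH:8]=[CH2:9]>>CNC(=O)[C@H:8]1[CH:7]=[N:5][NH:2][CH2:9]1`. The step drawn here, read from left to right, is a 1,3-dipolar cycloaddition of a nitrile imine to an alkene.

Start with the left side. The nitrile imine `[CH:7]#[N+:5][NH-:2]` is a chain of three heavy atoms: C7, N5, N2. C7 carries one hydrogen and is joined to N5 by a triple bond as drawn. N5 has nothing on it besides its two neighbours and carries the formal plus charge. N2 carries the formal minus charge and one hydrogen. Both ends of this chain bear a hydrogen and no other group.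

Now the partner. The alkene `[CH2:9]=[CH:8]C(=O)NC` has its double bond between C8 and C9. C9 is a methylene end with two hydrogens. C8 has one hydrogen and the amide carbonyl carbon on it, and the amide nitrogen beyond that carbonyl has a methyl group and a hydrogen. Of the four atoms that take part in new bonds, C8 is the one with a group other than hydrogen on it.

Then the bonds. Two bonds form: C7-C8 joins the carbon end of the nitrile imine to the amide-bearing carbon of the alkene, and N2-C9 joins the nitrogen end to the methylene end. Nothing breaks outright. C8-C9 drops to a single bond. C7-N5 is drawn as a triple bond on the left and as a double bond on the right. N5-N2 is drawn single on both sides.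

The product is `CNC(=O)[C@H:8]1[CH:7]=[N:5][NH:2][CH2:9]1`. Walking round its ring: C8, C7, N5, N2, C9, and back to C8. C7 keeps its hydrogen and has its double bond to N5. N2 keeps its hydrogen and now has C9 on it. C9 stays a methylene. C8 is now a stereocentre, carrying the amide group and its hydrogen, with C7 and C9 as its ring neighbours. The formal charges on N5 and N2 are gone from the drawing. The amide group stands on the ring carbon next to C7, and the methylene stands next to N2.

A bond's progress is the share made of its change in Wiberg bond order from end to end of the path; the energies, electronic, in the gas phase, at B3LYP-D3(BJ)/def2-SVP, count from the complex of the two partners. This step's barrier is 11.4 kcal/mol and its reaction energy -51.9 kcal/mol. At the saddle point C7-C8 measures 2.39 Å (bond order 0.23) and N2-C9 measures 2.28 Å (bond order 0.28). At the saddle point the two forming bonds have come 26% of their way on the mean; its class, 273 steps computed alike, has a median of 23%, with eight of ten from 19% to 26%: this step lies at the upper edge of that span, within a point of its end. Up to a reaction energy of -56.0 kcal/mol, their median, these steps make up the more downhill half, with saddle points at a median of 22%; the other half at 25%: in this class the bonds have come less far at the saddle points of the more downhill steps; this step is of the less downhill half. Three classes computed alike, in the order of their median reaction energies, each with that median and with the median of how far the bonds have come at its saddle points: this step's class, 273 steps: -56.0 kcal/mol, 23%; a 1,3-dipolar cycloaddition of an azide to an alkene, 434 steps: -21.0 kcal/mol, 35%; a loss of carbon monoxide from a furan-2,3-dione to an alpha-oxoketene, 158 steps: +18.8 kcal/mol, 69%. Eight of ten or more of the steps of this step's class keep within 4 points of its median; allow for as much on a next step of the class; less far the more downhill that next step is.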